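The forecaster's first thought on seeing `C[C:9]#[N+:6][CH2-:3].CO[C:8]#[CH:7]>>CO[C:8]1=[CH:7][C:9](C)=[N:6][CH2:3]1` was that the carbanion-like carbon C3 would carry the reactivity. The step drawn here, read from left to right, is a 1,3-dipolar cycloaddition of a nitrile ylide to an alkyne. Partner A is `[CH2-:3][N+:6]#[C:9]C`, which bears C3, N6 and C9, and partner B is `[CH:7]#[C:8]OC`, which bears C7 and C8. What can be read off the drawing before anything is calculated? The methoxy group stands on C8 and the methyl group on C9. The new bonds to be made are C3-C8 and C9-C7. The product is a five-membered ring.

What could be inferred from that alone? The forecaster reasoned that partner A would be strongly nucleophilic and electron-rich. It reasoned that the methoxy group would push electron density onto C7 and that C8 would be left as the best acceptor of a nucleophile. The forecaster judged partner B electron-rich as well, and it expected only a moderate orbital match. The barrier should therefore stay clear of the tiny values expected for an alkyne with an acceptor group. The forecaster argued that the reactivity of the dipole and a large driving force should still hold the barrier down. The mismatch in polarity was expected to make the two forming bonds differ in length at the saddle point. C3-C8 should be the shorter of the two, and C9-C7 should stay the longer one through the donation of the methoxy group into C7. The forecaster concluded that a low barrier and a large driving force would make the transition state early.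

Each of those claims can be tested, but first it has to be settled what an energy means here: unless the sentence names something else, read every energy as electronic energy with zero-point energy at ωB97M-V/def2-TZVP on geometries from B3LYP-D3(BJ)/def2-SVP in the gas phase and every barrier as measured from the complex of the two partners. What does the whole step come to? The calculation gives a reaction energy of -100.2 kcal/mol in electronic energy with zero-point energy between the minima at the two ends of the path at ωB97M-V/def2-TZVP//B3LYP-D3(BJ)/def2-SVP in the gas phase.

That leaves the height of the pass, and a sceptic wants to know what it is made of. What does it cost to deform each partner, and what comes back from their contact? The electronic distortion energy of partner A at B3LYP-D3(BJ)/def2-SVP in the gas phase, 8.6 kcal/mol, is larger than that of partner B, 7.0 kcal/mol. Their contact brings an electronic interaction energy of -9.7 kcal/mol between the two distorted partners at the transition state at B3LYP-D3(BJ)/def2-SVP in the gas phase. And how high is the pass under each method? Keeping the structures of the saddle point and of the minima on both sides as B3LYP-D3(BJ)/def2-SVP gave them, the barrier in electronic energy with zero-point energy above the complex of the two partners in the gas phase is 9.7 kcal/mol at B3LYP-D3(BJ)/def2-SVP, 10.5 kcal/mol at M06-2X/6-311+G(d,p), 11.6 kcal/mol at ωB97X-D/def2-SVP, 12.4 kcal/mol at ωB97X-D/def2-TZVP and 11.0 kcal/mol at ωB97M-V/def2-TZVP. The blind forecast of 12.0 kcal/mol for the barrier in electronic energy with zero-point energy above the complex of the two partners at ωB97M-V/def2-TZVP//B3LYP-D3(BJ)/def2-SVP in the gas phase proved 1.0 kcal/mol too high, which counts as a hit.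

Next come the two distances, each taken on its own. The optimised saddle point has C9-C7 measuring 2.61 Å at the transition state. The forecast of 2.60 Å for C9-C7 proved 0.01 Å too short, which counts as a hit. The other new bond appears in the same structure, with C3-C8 measuring 2.40 Å. The forecast of 2.25 Å for C3-C8 proved 0.15 Å too short, which counts as a hit. A yardstick for both lies at the other end of the path, with C9-C7 measuring 1.47 Å at the product end of the path and C3-C8 measuring 1.51 Å.

A length is one measure; how far a bond has come asks for its bond order. By bond order is meant the Wiberg bond order in the IAO basis, by charge the IAO charge, at B3LYP-D3(BJ)/def2-SVP. The saddle point carries a C9-C7 bond order of 0.17 at the transition state and a C3-C8 bond order of 0.19. Inside the partners the same structure shows a C7-C8 bond order of 2.56 and a C3-N6 bond order of 1.46. Has any charge passed between the two molecules by this point? Partner A has given up 0.12 e of charge at the transition state, and partner B has taken up 0.12 e of charge at the transition state.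

How far along the way to the product do these values lie? C9-C7 stands at 15% of its change in bond order at the transition state, and C3-C8 stands at 20% of its change in bond order. On average the two forming bonds stand at 17% of their change in bond order. Are the two new bonds in balance? The structure has a synchronicity of 0.85 at the transition state, and C3-C8 and C9-C7 are about equally far along at the transition state. What does the whole path look like? Along the path the bonds change in one stage. One question remains: where on that path does the saddle point stand? The blind forecast that the transition state would be early holds: the transition state is early.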